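I start at the reactant end, where the two molecules are still whole. One is `CC(=O)[C:8]#[N+:7][O-:3]`. Its C8 carries an acetyl group and is drawn with a triple bond to N7, and N7 is joined to O3, which bears the formal negative charge. The other is `CO/[CH:6]=[CH:1]/C#N`. Here C6 carries the methoxy group, C1 carries the cyano group, and the two carbons are drawn with a double bond between them.

Now I read the product, `CO[C@@H:6]1[C:8](C(C)=O)=[N:7][O:3][C@H:1]1C#N`. It holds a ring of five atoms: C6, C8, N7, O3, C1. So two bonds form. C8-C6 is a new bond. O3-C1 is a new bond. Inside the old skeleton, C8-N7 drops to a double bond and C6-C1 drops to a single bond. I write the whole change down once: `CC(=O)[C:8]#[N+:7][O-:3].CO/[CH:6]=[CH:1]/C#N>>CO[C@@H:6]1[C:8](C(C)=O)=[N:7][O:3][C@H:1]1C#N`.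

That leaves me with questions. Where on the path does the transition state lie? How high is it? Do the two new bonds close together, or one after the other?

I need conventions before any number. For the energies: unless something else is named, an energy here is an electronic energy at B3LYP-D3(BJ)/def2-SVP in the gas phase, and a barrier is counted from the complex of the two partners. For the bonds: by bond order is meant the Wiberg bond order in the IAO basis, by charge the IAO charge.

I walk along the path and make a stop. There I look at the two gaps that have to close, the carbon-carbon one and the oxygen-carbon one. The calculation finds that 37% into the stretch of the path in which the bonds change, the electronic energy at B3LYP-D3(BJ)/def2-SVP in the gas phase stands at 19.9 kcal/mol above the complex of the two partners; C8-C6 is 2.05 Å long (bond order 0.40), O3-C1 is 2.32 Å long (0.23). Where does the saddle point lie? In the calculation, the transition state lies at 37% of the stretch of the path in which the bonds change.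

How high, then? The path's own answer is a barrier of 19.9 kcal/mol in electronic energy above the complex of the two partners at B3LYP-D3(BJ)/def2-SVP in the gas phase. On the same geometry, the second treatment yields a barrier of 23.9 kcal/mol in electronic energy above the complex of the two partners at ωB97M-V/def2-TZVP//B3LYP-D3(BJ)/def2-SVP in the gas phase.

Next I take the question of sequence. I have two new bonds and one ring, and I want to know how they share the path. As for the shape, along the path the bonds change in one stage. As for the sequence, along the path O3-C1 lags behind C8-C6.

One stop remains, close to the product end of the stretch. I look again at the same two distances, and at where the energy now stands against the complex I started from. In the computed path, 96% into the stretch of the path in which the bonds change, the electronic energy at B3LYP-D3(BJ)/def2-SVP in the gas phase stands at 11.6 kcal/mol below the complex of the two partners; C8-C6 is 1.55 Å long (bond order 0.94), O3-C1 is 1.64 Å long (0.80).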